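`C[C:3](=O)[NH:5][N:9]=[CH2:2]`

Two bonds carry this rearrangement: C3-N9 forms and N5-C3 breaks. In the reactant `C[C:3](=O)[NH:5][N:9]=[CH2:2]` the acetyl carbon C3 is attached to N5, the nitrogen that bears a hydrogen, and N5 in turn is attached to N9, which holds the methylene carbon C2 by a double bond. In the product `C[C:3](=O)[N+:9](=[CH2:2])[NH-:5]` the acetyl group stands on N9. As drawn, N9 then carries a formal positive charge and keeps its double bond to C2, while N5 retains its hydrogen and carries a formal negative charge. The whole event is the passage of one acyl carbon from a nitrogen to the nitrogen next to it, written in full as `C[C:3](=O)[NH:5][N:9]=[CH2:2]>>C[C:3](=O)[N+:9](=[CH2:2])[NH-:5]`.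

The link between N5 and N9 stays in place throughout, so C3 has both nitrogens as partners while it moves across. At the saddle point the reacting atoms form a ring of three atoms, made up of C3, N5 and N9. The saddle point and the minima on both sides of it were optimised at B3LYP-D3(BJ)/def2-SVP, and each of the other levels considered below is a single point on those geometries.

What this case can show is limited to one saddle point and a small set of levels. Within that limit three questions are open. How high is the barrier for moving the acyl carbon across? What energy separates the charge-separated product from the neutral reactant? And by how much does the barrier differ when the level is changed on unchanged geometries?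

A convention is needed before any energy is quoted: barriers are counted from the minimum at the reactant end of the path; unless something else is named they are given in electronic energy, in the gas phase, at B3LYP-D3(BJ)/def2-SVP. With that settled, on the geometries optimised at B3LYP-D3(BJ)/def2-SVP, the saddle point's and those of the minima on both sides, the barrier in electronic energy above the minimum at the reactant end of the path in the gas phase comes to 64.3 kcal/mol at B3LYP-D3(BJ)/def2-SVP, 64.1 kcal/mol at B3LYP/def2-SVP, 62.8 kcal/mol at M06-2X/def2-TZVP and 62.9 kcal/mol at ωB97M-V/def2-TZVP.

The reaction energies belong to the second question. The geometry's own level yields a reaction energy in electronic energy between the minima at the two ends of the path at B3LYP-D3(BJ)/def2-SVP in the gas phase that comes to 38.2 kcal/mol. Leaving out the dispersion term gives a reaction energy in electronic energy between the minima at the two ends of the path at B3LYP/def2-SVP//B3LYP-D3(BJ)/def2-SVP in the gas phase that comes to 38.8 kcal/mol. The first of the two levels with the triple-zeta basis returns a reaction energy in electronic energy between the minima at the two ends of the path at M06-2X/def2-TZVP//B3LYP-D3(BJ)/def2-SVP in the gas phase that comes to 38.0 kcal/mol. The second of them has a reaction energy in electronic energy between the minima at the two ends of the path at ωB97M-V/def2-TZVP//B3LYP-D3(BJ)/def2-SVP in the gas phase that comes to 38.3 kcal/mol.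

There remain the shifts of the barrier against the geometry's own level, taken in the same order of levels. For the dispersion term, at B3LYP-D3(BJ)/def2-SVP, in electronic energy, the D3(BJ) dispersion term moves the barrier, counted from the minimum at the reactant end of the path, by 0.1 kcal/mol, which counts as about the same. For the next level, set against B3LYP-D3(BJ)/def2-SVP, M06-2X/def2-TZVP//B3LYP-D3(BJ)/def2-SVP lowers the barrier, counted from the minimum at the reactant end of the path, by 1.4 kcal/mol, both in electronic energy in the gas phase. For the remaining one, set against B3LYP-D3(BJ)/def2-SVP, ωB97M-V/def2-TZVP//B3LYP-D3(BJ)/def2-SVP lowers the barrier, counted from the minimum at the reactant end of the path, by 1.4 kcal/mol, both in electronic energy in the gas phase.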